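The bonds to be made and broken are read from the drawn reaction, `c1cccc(F)c1C1(CCCC1)CN(Cc1cc[c:5]c(c1Cl)OC[CH:4]=[CH2:3])CCN1CCCCC1>>c1cc(C2(CN(Cc3cc[c:5]4c(c3Cl)OC[C@H:4]4[CH2:3])CCN3CCCCC3)CCCC2)c(cc1)F`. C4-C5 is the one new bond, and C3-C4 becomes single. This is a five-membered ring closure by an aryl radical on an allyl group. C5 is a ring carbon of the aryl group; it carries no hydrogen in the drawing and bears the unpaired electron. Next to C5 stands the ring carbon that bears the ether oxygen. That oxygen is joined to a methylene group, and this group carries C4, the inner alkene carbon, while C3 is the terminal alkene carbon. A chlorine atom stands on the other side of the oxygen-bearing ring carbon, and the aminomethyl substituent stands para to C5. In the product, C4 is a member of the new ring, and C3 is a methylene carbon outside that ring and bears the unpaired electron. How close do C4 and C5 come at the transition state, and how much has C3-C4 changed there? The new bond appears with C4-C5 measuring 2.32 Å at the saddle point and a C4-C5 distance of 1.52 Å at the end of the path. Across the three structures, the alkene bond shows a C3-C4 length of 1.32 Å at the start of the path, a C3-C4 distance of 1.34 Å at the transition state and a C3-C4 distance of 1.48 Å at the product end. How large is the barrier, and where does the step finish in energy? For the energies, gas-phase electronic energy is meant, counted from the minimum on the reactant side. Both energies and geometries were obtained with a neural network potential, OrbMol v2. For the closure the calculation yields a barrier that comes to 2.4 kcal/mol. The ring closure comes with a reaction energy of -34.9 kcal/mol between the minima at either end. The path began from a single initial conformer. The potential was trained to match ωB97M-V in def2-TZVPD.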